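Question: for the addition of `C=C[C:2](C)=[C:4]=O` to `[CH:6]1=[CH:9]C1`, how does the computed barrier depend on the level at which the energy is evaluated?

Answer. Two bonds have to be made and none is broken outright. C2-C6 forms and C4-C9 forms. C2 and C4 are the two carbon atoms of the cumulated double bond in `C=C[C:2](C)=[C:4]=O`; C2 carries a methyl and a vinyl group, and C4 carries the oxygen atom. C9 and C6 are the two doubly bonded ring carbon atoms of `C1[CH:9]=[CH:6]1`. As the new bonds close, C2-C4 drops to a single bond and C9-C6 drops to a single bond. The four labelled atoms thus end up in a four-membered ring that shares one edge with the three-membered ring already present, and the product is `C=C[C@:2]1(C)[C:4](=O)[C@H:9]2C[C@@H:6]12`.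

The saddle point and the minima on both sides were optimised at B3LYP-D3(BJ)/def2-SVP; each of the other levels is a single point on those structures. As for the convention, the level is B3LYP-D3(BJ)/def2-SVP in the gas phase and the energies are given in electronic energy, unless something else is named; a barrier is counted from the separated molecules. What is open is this: which way does the barrier shift on going to each of the other three levels, and by how much? What are the barriers themselves?

The shifts come before the barriers, with the levels taken by name: the smaller basis set without the dispersion term, then with it, then the triple-zeta basis set. For the level without the term, in electronic energy in the gas phase, the change from B3LYP-D3(BJ)/def2-SVP to B3LYP/6-31G(d)//B3LYP-D3(BJ)/def2-SVP raises the barrier, counted from the separated molecules, by 4.9 kcal/mol. With the term in place, in electronic energy in the gas phase, the change from B3LYP-D3(BJ)/def2-SVP to B3LYP-D3(BJ)/6-31G(d)//B3LYP-D3(BJ)/def2-SVP lowers the barrier, counted from the separated molecules, by 1.4 kcal/mol. For the remaining level, in electronic energy in the gas phase, the change from B3LYP-D3(BJ)/def2-SVP to B3LYP-D3(BJ)/def2-TZVP//B3LYP-D3(BJ)/def2-SVP raises the barrier, counted from the separated molecules, by 2.7 kcal/mol.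

Now the barriers in the same order. The geometry's own level yields a barrier in electronic energy above the separated molecules at B3LYP-D3(BJ)/def2-SVP in the gas phase that comes to 16.1 kcal/mol. Next stands a barrier in electronic energy above the separated molecules at B3LYP/6-31G(d)//B3LYP-D3(BJ)/def2-SVP in the gas phase that comes to 21.0 kcal/mol. Then comes a barrier in electronic energy above the separated molecules at B3LYP-D3(BJ)/6-31G(d)//B3LYP-D3(BJ)/def2-SVP in the gas phase that comes to 14.7 kcal/mol. The series closes with a barrier in electronic energy above the separated molecules at B3LYP-D3(BJ)/def2-TZVP//B3LYP-D3(BJ)/def2-SVP in the gas phase that comes to 18.8 kcal/mol.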